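Which bonds have to be made and which given up in the step `O=[C:7]=[CH:8]Cl.COCC[CH:1]=[O:4]>>COCC[C@@H:1]1[C@H:8](Cl)[C:7](=O)[O:4]1`?

The step drawn here, read from left to right, is a [2+2] cycloaddition of a ketene with a carbonyl compound to a beta-lactone.

Let us take the molecules in turn. On the left stands chloroketene, `O=[C:7]=[CH:8]Cl`: C7 is the central carbon of the ketene, doubly bonded to its oxygen and to C8, and C8 carries one chlorine and one hydrogen. Beside it stands the aldehyde `COCC[CH:1]=[O:4]`: C1 is its carbonyl carbon, doubly bonded to O4, and it carries one hydrogen and a methoxyethyl chain.

On the right stands a single molecule, the beta-lactone `COCC[C@H:1]1[O:4][C:7](=O)[C@H:8]1Cl`. Its ring holds four atoms. Two bonds are new on this side: C8-C1 joins the two carbons, and C7-O4 joins the central carbon of the ketene to the oxygen of the aldehyde. No bond is lost outright: C8-C7 drops to a single bond, and C1-O4 drops to a single bond. C1 and C8 are neighbours in the ring and stereocentres as drawn, and C7 is the carbonyl carbon of the ring.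

By reaction energy is meant the difference between the separate, relaxed molecules of the two sides; only the level of the energy changes: the geometries are those of B3LYP-D3(BJ)/def2-SVP; electronic energies in the gas phase are used throughout. This step's reaction energy is -39.0 kcal/mol at B3LYP-D3(BJ)/def2-SVP and -32.9 kcal/mol at B3LYP-D3(BJ)/def2-TZVP: the reaction energy shifts by +6.1 kcal/mol. In this class, with 383 steps counted, shifts run from +5.4 kcal/mol to +7.4 kcal/mol in eight cases of ten, with a median of +6.3 kcal/mol; this step, one of those counted, lies inside that span. As to a further step of the class, the class's rule gives its reaction energy at B3LYP-D3(BJ)/def2-TZVP as the one at B3LYP-D3(BJ)/def2-SVP plus 6.3 kcal/mol, allowing 1.1 kcal/mol (how far the span above reaches from its median); it is the shift's spread that the margin measures: how near either level comes to the true value is another matter. Worked on this step, -39.0 kcal/mol plus 6.3 kcal/mol makes -32.7 kcal/mol; at B3LYP-D3(BJ)/def2-TZVP the calculation gives -32.9 kcal/mol, a gap of 0.2 kcal/mol, inside the margin.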